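Drawn as `O=C1CO[CH2:7][CH2:5]1>>[H][H].O=C1CO[CH:7]=[CH:5]1`, this step has a ring oxygen on one reacting carbon and a ketone carbonyl on the other. By its class are meant the steps of two public data sets, computed anew, that share its pattern of bonds formed, broken and changed in order between the same elements. The reactant `O=C1[CH2:5][CH2:7]OC1` is a saturated five-membered ring of four carbons and one oxygen, and one of those ring carbons is the carbonyl carbon. On one side of the carbonyl carbon stands C5; on its other side stands an unlabelled methylene group, joined to the ring oxygen. C7 links C5 to that oxygen. C5 is thus the carbon next to the carbonyl group, and C7 is the carbon bonded to the ring oxygen. Both are methylene carbons as drawn, and neither carries a substituent: beyond its two ring neighbours, each bears two hydrogens. H5 on C5 and H7 on C7 are the hydrogens that react, and the second hydrogen on each carbon stays in place. The carbonyl group, the unlabelled methylene group and both ring carbon-oxygen bonds are drawn alike on the two sides of the reaction. C5-H5 breaks and C7-H7 breaks, and H5 and H7 are joined in a new bond, H5-H7. At the saddle point the reacting atoms C5, H5, H7 and C7 form a ring of four atoms. One product is the hydrogen molecule `[H][H]`. What is new in the other, `O=C1[CH:5]=[CH:7]OC1`, is the double bond: C5-C7 rises to a double bond, and C5 and C7 each now bear one hydrogen. On geometries from B3LYP-D3(BJ)/def2-SVP throughout: electronic energies in the gas phase, with barriers from the minimum at the reactant end of the path. This step's barrier is 95.5 kcal/mol at B3LYP/def2-SVP and 94.9 kcal/mol at B3LYP-D3(BJ)/def2-SVP: it moves by -0.6 kcal/mol. Its class, 89 steps computed alike, has a median of -0.6 kcal/mol for that change, with eight of ten from -1.2 kcal/mol to -0.2 kcal/mol: this step lies inside that span. Add the class's median to a barrier at B3LYP/def2-SVP: in eight of ten or more of these steps the sum lay within 0.6 kcal/mol of the barrier at B3LYP-D3(BJ)/def2-SVP; on a next step of the class allow for as much. For this step the sum is 94.9 kcal/mol and the barrier at B3LYP-D3(BJ)/def2-SVP 94.9 kcal/mol: 0.0 kcal/mol apart, within the allowance; without the median added the miss is 0.6 kcal/mol; this step is itself among the 89 steps counted.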